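Step for today: `CC/[CH:2]=[N+:1](/C)[CH2-:9].C/[CH:7]=[CH:5]/OC(F)(F)F>>CC[C@@H:2]1[N:1](C)[CH2:9][C@@H:5](OC(F)(F)F)[C@@H:7]1C`, where partner A is `[CH2-:9]/[N+:1](C)=[CH:2]\CC`, which bears N1, C2 and C9, and partner B is `C/[CH:7]=[CH:5]/OC(F)(F)F`, which bears C5 and C7.

At first sight of these structures the forecaster thought of partner A as a high-lying and strongly nucleophilic dipole because it carried only alkyl groups and no stabilizing acceptor. As drawn, from left to right, this step is a 1,3-dipolar cycloaddition of an azomethine ylide to an alkene. In the drawing, C2 bears the ethyl group, N1 bears a methyl group and the positive charge, and C9 is a methylene end with the negative charge. On partner B, C7 bears the methyl group and C5 bears the trifluoromethoxy group through its oxygen. Two bonds form, C2-C7 and C9-C5, while C2-N1 and C7-C5 each drop to a single bond. The drawn product holds a five-membered ring with N1 in it.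

The forecaster judged partner B to be a roughly neutral alkene because neither of its groups made it a strong acceptor. It reasoned that this pairing would give a barrier between that of two unactivated partners and that of an acceptor-bearing alkene. C9 should be the most carbanion-like end of partner A. The forecaster reasoned that C5 would be the more electrophilic carbon of partner B because it carried the oxygen. The forecaster expected C9-C5 to be the shorter forming bond on those grounds. It expected C2-C7 to be the longer one because C2 carried the ethyl group and C7 would be the less electrophilic carbon. The forecaster judged that both forming bonds would still be long at the transition state. It expected the two fragments to keep their planarity and double-bond character there. From that it concluded that the transition state would be early.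

Now the calculation, which treats the exo transition state. Endo and exo go by the alkene's methyl group here, and not by its ether group. The path runs in one stage. Unless the sentence names something else, read every energy as electronic energy at ωB97M-V/def2-TZVP on geometries from B3LYP-D3(BJ)/def2-SVP in the gas phase and every barrier as measured from the separated molecules. For this step the calculation gives a barrier that comes to 2.4 kcal/mol in electronic energy above the separated molecules at ωB97M-V/def2-TZVP//B3LYP-D3(BJ)/def2-SVP in the gas phase. The blind forecast of 13.0 kcal/mol for the barrier in electronic energy above the separated molecules at ωB97M-V/def2-TZVP//B3LYP-D3(BJ)/def2-SVP in the gas phase turned out 10.6 kcal/mol too high. Next comes a reaction energy of -73.3 kcal/mol in electronic energy between the separate, relaxed molecules of the two sides at ωB97M-V/def2-TZVP//B3LYP-D3(BJ)/def2-SVP in the gas phase.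

What does each partner pay to reach the transition state? The calculation puts the first cost at 8.2 kcal/mol of electronic energy to distort partner A into its transition-state shape at B3LYP-D3(BJ)/def2-SVP in the gas phase. The other cost is 8.6 kcal/mol of electronic energy to distort partner B into its transition-state shape at B3LYP-D3(BJ)/def2-SVP in the gas phase. Against these stands an electronic interaction energy of -18.2 kcal/mol between the two distorted partners at the transition state at B3LYP-D3(BJ)/def2-SVP in the gas phase.

Then the orbitals of the separate partners. On that side, the gap from the HOMO of partner A to the LUMO of partner B at B3LYP-D3(BJ)/def2-SVP, 4.2 eV, is smaller than the gap from the HOMO of partner B to the LUMO of partner A at B3LYP-D3(BJ)/def2-SVP, 7.1 eV. A note for later: the charges are IAO charges and the bond orders are of Wiberg's kind, in the IAO basis, at B3LYP-D3(BJ)/def2-SVP. Which way does the charge go at the saddle point? Charge crosses between the partners here: partner A has given up 0.18 e of charge at the transition state, and partner B has taken up 0.18 e of charge at the transition state.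

Now the two forming bonds, one at a time. The optimised structure has C2-C7 at 2.57 Å at the transition state. The forecast of 2.35 Å for C2-C7 turned out 0.22 Å too short. The second forming bond shows C9-C5 at 2.40 Å. The forecast of 2.15 Å for C9-C5 turned out 0.25 Å too short. Side by side, C9-C5 at the transition state, 2.40 Å, is shorter than C2-C7, 2.57 Å. At the other end of the path stand C2-C7 at 1.57 Å at the product end of the path and C9-C5 at 1.54 Å.

Time to look at how far the bonds have come. The same saddle point carries C2-C7 with a bond order of 0.23 at the transition state and C9-C5 with a bond order of 0.26. What is left of the old bonds there? The computed structure has C2-N1 with a bond order of 1.32, C7-C5 with a bond order of 1.63 and C9-N1 with a bond order of 1.33. For the forming pair, C2-C7 has made 23% of its change in bond order, and C9-C5 has made 25% of its change in bond order. On average the two forming bonds stand at 24% of their change in bond order. The blind forecast that the transition state would be early holds: the transition state is early.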